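What did the forecaster have to work from? Only the two drawn molecules, the list of bonds that change, the method and the question. No energy, no length and no charge from the calculation was in view.

What do the structures show? The step is `[H]/[N:4]=[CH:1]/O.N[CH:5]=[O:3]>>N[CH:5]1[O:3][CH:1](O)[NH:4]1`. Partner A is `N[CH:5]=[O:3]`, which bears O3 and C5, and partner B is `[H]/[N:4]=[CH:1]/O`, which bears C1 and N4. Two new bonds are drawn, C5-N4 forms and O3-C1 forms, and they close a ring of four atoms: C5, O3, C1 and N4. The C5-O3 bond drops to a single bond, and the C1-N4 bond drops to a single bond as well. The amino group stays on C5 and the hydroxyl group stays on C1.

Which new bond would be the shorter one at the saddle point? The forecaster reasoned that a direct four-centre addition of two double bonds is electronically disfavoured, so it expected the polar character of the two molecules to shape the transition state. The forecaster pictured the lone pair on N4 as the attacking site and C5 as the site attacked. It therefore expected C5-N4 to be the shorter contact, and it guessed that O3-C1 would still be the longer one.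

How high would the climb be? The forecaster argued that both molecules should give up conjugation and that the small ring should be costly. It also thought that much distortion would be needed ahead of any return from bonding.

Where on the path would the saddle point lie? The forecaster reasoned that one new bond should be further along than the other, so it guessed a central transition state.

What does the calculation give for the geometry? The saddle point has C5-N4 at 2.02 Å and O3-C1 at 1.78 Å at the transition state. In the finished ring the calculation gives C5-N4 measuring 1.48 Å at the product end of the path and O3-C1 measuring 1.43 Å.

How far have the bonds changed? For what follows, the charges are IAO charges and the bond orders are of Wiberg's kind, in the IAO basis, at B3LYP-D3(BJ)/def2-SVP. According to the calculation, the bond order of O3-C1 at the transition state, 0.45, is larger than that of C5-N4, 0.35. On the same scale, C5-N4 has made 36% of its change in bond order at the transition state, and O3-C1 has made 49% of its change in bond order. The calculation also finds that along the path the bonds change in one stage.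

What does the climb cost? For the energies, the level is ωB97M-V/def2-TZVP//B3LYP-D3(BJ)/def2-SVP in the gas phase and the energies are given in electronic energy, unless something else is named; a barrier is counted from the complex of the two partners. The calculation gives a barrier of 58.0 kcal/mol in electronic energy above the complex of the two partners at ωB97M-V/def2-TZVP//B3LYP-D3(BJ)/def2-SVP in the gas phase. For the step as a whole it gives a reaction energy of 23.2 kcal/mol in electronic energy between the minima at the two ends of the path at ωB97M-V/def2-TZVP//B3LYP-D3(BJ)/def2-SVP in the gas phase.

What does bending the two molecules cost? The calculation finds that the electronic distortion energy of partner B at B3LYP-D3(BJ)/def2-SVP in the gas phase, 21.2 kcal/mol, is larger than that of partner A, 13.6 kcal/mol. Between them it gives an electronic interaction energy of 11.0 kcal/mol between the two distorted partners at the transition state at B3LYP-D3(BJ)/def2-SVP in the gas phase.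

Now the verdicts, one at a time. On the nitrogen contact, the blind forecast of 1.75 Å for C5-N4 at the transition state came out 0.27 Å too short. On the oxygen contact, the forecast of 2.05 Å for O3-C1 came out 0.27 Å too long. On the place along the path, the blind forecast that the transition state would be central holds: this is a central transition state. On the energy, the blind forecast of 38.0 kcal/mol for the barrier in electronic energy above the complex of the two partners at ωB97M-V/def2-TZVP//B3LYP-D3(BJ)/def2-SVP in the gas phase came out 20.0 kcal/mol too low.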